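`COC(=O)[C@@]1(CO)C[C@:2]2(C)[N:9]=[N:4][C@H:1]1[N:8]=[N:5]2>>COC(=O)[C@@]1(CO)C[C:2](C)=[N:9][N:4]=[CH:1]1.[N:8]#[N:5]`

`CC[C@@]1(C(=O)OC)C[C@@:2]2(C)[N:9]=[N:4][C@@H:1]1[N:8]=[N:5]2>>CC[C@@]1(C(=O)OC)C[C:2](C)=[N:9][N:4]=[CH:1]1.[N:8]#[N:5]`

Taken from left to right as drawn, each of the two reactions is a retro-Diels-Alder loss of dinitrogen from the bridged adduct of an azine and an alkene or allene.

One group separates the two reactions: the hydroxymethyl member carries a hydroxymethyl group at the position where the ethyl member carries an ethyl group. On the left-hand side of each reaction stands one bridged bicyclic molecule, its bridgehead atoms C2 and C1 joined by three bridges of two atoms each. Two of these bridges are nitrogen pairs, N9 with N4 and N8 with N5, each drawn with a double bond. The third consists of a methylene group and a quaternary ring carbon. The right-hand side of each reaction holds two molecules: a six-membered ring with two adjacent nitrogen atoms, and dinitrogen. That ring runs through C2, N9, N4, C1, the quaternary carbon and the methylene group, and N5 and N8 make up the dinitrogen. The same bonds change in both members. C2-N5 and N8-C1 are lost. C2-N9 and C1-N4 each rise to a double bond, N5-N8 rises to a triple bond, and N4-N9 drops to a single bond. On both sides of each reaction, the changed group stands on the quaternary carbon. That carbon is bonded directly to C1, which places the group next to an atom whose bonds change, and the methylene group lies between that carbon and C2.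

The same structures, those optimised in the gas phase, are used in both media; neither the kind of energy nor the level changes: each number is an electronic reaction energy at B3LYP-D3(BJ)/def2-SVP; reaction energies are ranked with their signs, the more negative being the lower, and not ranked at 1.0 kcal/mol or less apart; a reaction energy is, for both members, the difference between the separate, relaxed molecules of the two sides, left-hand side subtracted from right-hand side.

The hydroxymethyl member's reaction energy in the gas phase amounts to -33.6 kcal/mol, the ethyl member's to -32.9 kcal/mol; neither is named as the lower, since 0.7 kcal/mol is too close to call.

For the reaction energy in a conductor-like polarizable continuum model of acetonitrile the calculation returns -34.9 kcal/mol for the hydroxymethyl member and -33.8 kcal/mol for the ethyl member: a difference of 1.1 kcal/mol, and the hydroxymethyl member lies lower.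

The ethyl member's reaction energy less the hydroxymethyl member's equals the energy of an exchange on paper, in which the ethyl member's reaction runs forwards and the hydroxymethyl member's backwards.

On going from the gas phase to the conductor-like model of acetonitrile the reaction energy of the hydroxymethyl member shifts by -1.3 kcal/mol, the one of the ethyl member by -0.9 kcal/mol; the difference was +0.7 kcal/mol and becomes +1.1 kcal/mol: a change of 0.4 kcal/mol.

Within the class (416 counted pairs from 385 reactions), one reaction energy shifts by 2.4 kcal/mol and a pair's difference by 0.3 kcal/mol (median sizes); in eight pairs out of ten the difference changes by 0.7 kcal/mol at most; a lower member can be named in the gas phase in 191 pairs: in the conductor-like model of acetonitrile the same member is lower in 157, the other in none, and the call is too close in 34; this pair is one of the pairs counted for the class.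

If a further pair from the class is to be judged, take the difference as it stands in the gas phase and use that value in the conductor-like model of acetonitrile: eight pairs out of ten stay within 0.7 kcal/mol; of the 191 ranked pairs the ranking survives in 157; for a single reaction energy the median shift is 2.4 kcal/mol: at least twice a difference's 0.3 kcal/mol; the counts compare one setting with the other and give no verdict on the continuum model.

The rule, applied to this pair, misses by 0.4 kcal/mol, within the 0.7 kcal/mol allowed; the call is too close in the gas phase; in the conductor-like model of acetonitrile the lower reaction energy belongs to the hydroxymethyl member.

How often such an estimate holds was counted on some computed cases of the class; for further cases it may hold less often.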